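Look at what is on the board before you think about any energy. `O=C1CC[N+:8](=[CH2:9])[N-:2]1` is a five-membered ring with a carbonyl group in it. Its nitrogen N8 carries a positive charge and a double bond to the methylene carbon C9. The other ring nitrogen, N2, carries a negative charge and stands directly beside the carbonyl carbon. N8 and N2 are bonded to each other, so C9 and N2 are the two ends of a three-atom unit. The partner is `COCC[C:3]#[CH:5]`, a terminal alkyne. C3 bears the methoxyethyl chain, and C5 bears only a hydrogen.

How can these two meet? C9 must find one alkyne carbon and N2 the other, and that leaves you two pairings. One pairing, `O=C1CC[N+:8](=[CH2:9])[N-:2]1.COCC[C:3]#[CH:5]>>COCC[C:3]1=[CH:5][CH2:9][N:8]2CCC(=O)[N:2]21`, forms C9-C5 and N2-C3, and it goes by the name substituted carbon at nitrogen. The other pairing, `O=C1CC[N+:8](=[CH2:9])[N-:2]1.COCC[C:3]#[CH:5]>>COCC[C:3]1=[CH:5][N:2]2C(=O)CC[N:8]2[CH2:9]1`, forms C9-C3 and N2-C5, and it goes by the name substituted carbon at carbon. C9-N8 drops to a single bond in both products, and C3 and C5 end up joined by a double bond.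

What would you say from these drawings alone? The forecaster reasoned that N2 would be the nucleophilic end of the dipole and C9 the electrophilic end. It thought that the chain would polarise the alkyne only mildly. It expected the bare carbon C5 to have the larger orbital coefficients. It reasoned that the strongest orbital interaction would pair C5 with C9 and leave C3 to bond to N2. The forecaster argued that the chain would have more room on the carbon that binds N2, where it could lean over the carbonyl side. The forecaster pictured the chain on the carbon that binds C9 pressing against the methylene hydrogens. The forecaster expected that the substituted carbon at nitrogen path would have the lower barrier, and it guessed the size of the gap as well.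

The setting, unless another is named: electronic energy, ωB97M-V/def2-TZVP//B3LYP-D3(BJ)/def2-SVP, the gas phase, with a barrier measured from the separated molecules.

Now the two barriers. The blind forecast that the substituted carbon at nitrogen path would have the lower barrier holds: the barrier in electronic energy above the separated molecules at ωB97M-V/def2-TZVP//B3LYP-D3(BJ)/def2-SVP in the gas phase on the substituted carbon at nitrogen path, 8.0 kcal/mol, is lower than that on the substituted carbon at carbon path, 13.3 kcal/mol. On the gap itself, the blind forecast of 2.5 kcal/mol for the gap by which the substituted carbon at nitrogen path would lie below the other, both barriers taken in electronic energy above the separated molecules at ωB97M-V/def2-TZVP//B3LYP-D3(BJ)/def2-SVP in the gas phase, came out 2.8 kcal/mol too small. Where does that leave the pair? In the calculation, the barrier in electronic energy above the separated molecules at ωB97M-V/def2-TZVP//B3LYP-D3(BJ)/def2-SVP in the gas phase of the substituted carbon at carbon path lies 5.3 kcal/mol above that of the substituted carbon at nitrogen path. The substituted carbon at nitrogen path is favoured over the substituted carbon at carbon path, of the paths computed.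

What does each transition state look like? To follow the forming bonds you need one more convention: the bond orders are of Wiberg's kind, in the IAO basis, at B3LYP-D3(BJ)/def2-SVP. Start with the path called substituted carbon at nitrogen. C9-C5 has covered 37% of the way to its product bond order at the transition state of the substituted carbon at nitrogen path, and N2-C3 has covered 19% of the way to its product bond order. At the transition state of the substituted carbon at nitrogen path, N2-C3 is less advanced than C9-C5.

The other path has its own two bonds to follow. C9-C3 has covered 33% of the way to its product bond order at the transition state of the substituted carbon at carbon path, and N2-C5 has covered 26% of the way to its product bond order.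

Now set the two side by side. The mean share of their change in bond order that the two forming bonds have made at the transition state of the substituted carbon at nitrogen path, 28%, and that at the transition state of the substituted carbon at carbon path, 29%, are about the same. The transition state is early in both paths. And how even is the bond making on each path? The synchronicity at the transition state of the substituted carbon at nitrogen path, 0.67, is smaller than that at the transition state of the substituted carbon at carbon path, 0.88.

Turn next to the two products. The reaction energy in electronic energy between the separate, relaxed molecules of the two sides at ωB97M-V/def2-TZVP//B3LYP-D3(BJ)/def2-SVP in the gas phase on the substituted carbon at nitrogen path, -60.2 kcal/mol, is lower than that on the substituted carbon at carbon path, -56.3 kcal/mol.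

Take the two transition states one more time: the barrier in electronic energy above the separated molecules at B3LYP-D3(BJ)/def2-SVP in the gas phase on the substituted carbon at carbon path, 8.7 kcal/mol, is higher than that on the substituted carbon at nitrogen path, 1.8 kcal/mol.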